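`C[CH2:8]/[CH:5]=[CH:9]\[CH:4]=[CH2:3]>>C/[CH:8]=[CH:5]/[CH:9]=[CH:4]\[CH3:3]`

`c1ccc([CH2:8]/[CH:5]=[CH:9]\[CH:4]=[CH2:3])cc1>>c1ccc(/[CH:8]=[CH:5]/[CH:9]=[CH:4]\[CH3:3])cc1`

Each of the two reactions drawn here, read from left to right, is a [1,5]-sigmatropic hydrogen shift.

In the methyl member and the phenyl member alike, the reacting atoms form the same open chain of five carbon atoms: C3, C4, C9, C5 and C8. Each reactant is a conjugated diene, with double bonds between C3 and C4 and between C9 and C5, and with C3 as a terminal methylene carbon. C8 is a saturated carbon bound to C5, and it carries H8, a second hydrogen and one further group. Hydrogen H8 passes from one end of the chain to the other: H8-C8 breaks and H8-C3 forms. In the same step, C8-C5 and C9-C4 each rise to a double bond, and C5-C9 and C4-C3 each drop to a single bond. The one group that is changed is the group on C8: a methyl group in the methyl member, a phenyl group in the phenyl member. It therefore sits directly on an atom that loses a bond to hydrogen. C3 becomes a methyl carbon in both products. The methyl member gives a hexadiene with a methyl group at each end of the diene, and the phenyl member gives a diene with the phenyl ring on C8.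

Electronic energy and the level B3LYP-D3(BJ)/def2-SVP hold for every barrier here; the two barriers have one kind of zero: the reactant at its lowest located minimum; which barrier is the lower is said only for gaps over 1.0 kcal/mol; each structure is the one optimised in the gas phase, and the solvent model is laid on it by a single point.

The methyl member comes to a barrier of 34.5 kcal/mol in the gas phase, the phenyl member to one of 31.1 kcal/mol, a gap of 3.4 kcal/mol with the phenyl member as the lower.

In a conductor-like polarizable continuum model of acetonitrile, the methyl member has a barrier of 34.7 kcal/mol and the phenyl member one of 31.2 kcal/mol; the gap is 3.5 kcal/mol, and the lower barrier is the phenyl member's.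

The barriers move by +0.2 kcal/mol for the methyl member and by +0.1 kcal/mol for the phenyl member between the gas phase and the conductor-like model of acetonitrile; the phenyl member's barrier less the methyl member's makes a gap of -3.4 kcal/mol before the change and of -3.5 kcal/mol after, a move of 0.1 kcal/mol.

With 146 pairs of 105 reactions of this class counted, a gap moves by 0.2 kcal/mol in the median where a barrier moves by 0.4 kcal/mol (sizes alone), and by 0.6 kcal/mol or less in eight pairs of ten; of the 58 pairs whose gap is called in the gas phase, the order is kept in the conductor-like model of acetonitrile by 53, turned round by none and too close to call for 5; the count holds this pair too.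

For a further pair of this class, the gap in the conductor-like model of acetonitrile is usually found within 0.6 kcal/mol of the gap in the gas phase; the barriers themselves move at least twice as far: 0.4 kcal/mol in the median against 0.2 kcal/mol; these numbers leave aside how near the continuum model comes to the truth.

Here the gap moves by 0.1 kcal/mol and so lies within the 0.6 kcal/mol that eight of ten keep; and the order stands: the lower barrier is the phenyl member's in the gas phase and in the conductor-like model of acetonitrile.

How often such an estimate holds was counted on some computed cases of the class; for further cases it may hold less often.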